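Which bonds have to be made and broken in `C[C:8]1=[C:4](C(F)(F)F)[CH2:2][S:1](=O)(=O)[CH2:6]1>>C[C:8]([C:4](C(F)(F)F)=[CH2:2])=[CH2:6].O=[S:1]=O`? C2-S1 breaks, and C6-S1 breaks. Nothing joins two atoms that were apart. The rest of the change sits in the carbon skeleton: C2-C4 rises to a double bond, C8-C6 rises to a double bond, and C4-C8 drops to a single bond.

Now look at the reactant, and read it atom by atom. You have a ring of five atoms, and going round it you meet S1, C2, C4, C8 and C6. S1 carries two oxygens, and both of them stay on it. C2 and C6 are methylene carbons, each bonded to S1. C4 and C8 share the one double bond of the ring. C4 bears the trifluoromethyl group, and C8 bears a methyl group.

Are the two bonds to sulfur alike? As drawn, they are not. C2 stands next to the carbon with the trifluoromethyl group, and C6 stands next to the carbon with the methyl group.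

What leaves? S1 departs with its two oxygens as sulfur dioxide. What stays behind? An open chain of four carbons, C2, C4, C8 and C6, with a methylene end at each terminus. Each methylene carbon gives up its bond to S1 and ends with a double bond to its neighbour in the chain. You can check this on the right-hand side of the reaction: the product is a diene, its two double bonds are C2-C4 and C8-C6, and the single bond C4-C8 joins them. Both substituents stay where they were, on C4 and C8. One molecule has become two.

What does it cost to reach the saddle point between the ring and these two products?

Energies are electronic, at B3LYP-D3(BJ)/def2-SVP; the barrier is counted from the minimum at the reactant end of the path; each number in a solvent rests on single points at the gas-phase geometries and is set against the gas phase; 0.5 kcal/mol or less counts as about the same. For this loss of sulfur dioxide from the ring, the calculation gives a barrier of 20.9 kcal/mol in the gas phase. In the conductor-like model acetonitrile raises the barrier by 1.7 kcal/mol and toluene raises it by 1.0 kcal/mol. In SMD acetonitrile raises the barrier by 2.1 kcal/mol and toluene raises it by 1.2 kcal/mol. For each solvent the two continuum models, the conductor-like one and SMD, give barriers within 0.5 kcal/mol of each other. The charges are IAO charges. The labelled atoms are S1, C2, C4, C6 and C8 as drawn, and the bonds that change at them are C2-S1, C6-S1, C2-C4, C8-C6 and C4-C8. The labelled atoms bear 0.64 e less charge, whatever its sign, at the transition state than at the reactant end of the path. Of every 100 steps computed alike whose labelled atoms bear over 0.10 e less charge, signs aside, at the transition state, acetonitrile in the conductor-like model lowers the barrier in 31, leaves it about the same in 37 and raises it in 32: this step is one of the 32 with the higher barrier; in SMD acetonitrile raises this step's barrier. With the geometries unchanged, a better level, ωB97M-V/def2-TZVP, gives this step a gas-phase barrier of 34.9 kcal/mol.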